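Problem. For the step `C[CH:1]([OH:8])[NH:9][CH2:3]O>>[H]/[N:9]=[CH:1]/C.O[CH2:3][OH:8]`, how high is the barrier above the reactant, and how long are C3-O8, C3-N9 and C1-O8 at the transition state? The answer is wanted in the following convention. The RGD1 data set gives the saddle point and the energies: electronic energies at B3LYP-D3/TZVP in the gas phase, each side as the set optimised it, each molecule on its own. Ours, on the set's geometries, are the bond orders (Wiberg, IAO basis) and the IAO charges, at B3LYP-D3(BJ)/def2-SVP. The set assigned the saddle point to this reaction with a trained classifier, and it reports no path followed from it at a DFT level.

Solution. The drawn structures give the bonds. In the reactant the hydroxyl oxygen O8 is bonded to C1, and N9 bridges C1 and the methylene carbon C3. In the products O8 is bonded to C3. C3-O8 forms, C3-N9 breaks and C1-O8 breaks. C1-N9 rises to a double bond. The reacting atoms C1, O8, C3 and N9 make a ring of four atoms at the transition state, and no hydrogen changes its partner.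

What would one expect for the height? The forecaster reasoned that a four-centre shift with no hydrogen transfer should be costly. It reasoned that the lone pair on nitrogen and the hydroxyl group on C3 should bring the cost down. The calculation gives a 75.7 kcal/mol barrier above the reactant. On the height: the blind forecast of 47.0 kcal/mol for the barrier was 28.7 kcal/mol too low. For the two sides the calculation gives a 10.2 kcal/mol reaction energy. The way back has a reverse barrier above the separate products that comes to 65.5 kcal/mol.

What about the distances around C3? The forecaster expected a fairly synchronous transition state with both bonds at C3 stretched to a like degree. It thought that the forming bond to oxygen should be the slightly shorter one, since oxygen is the smaller atom and the hydroxyl group on C3 should help the new bond. The calculation places C3-O8 measuring 2.22 Å at the transition state and C3-N9 measuring 2.44 Å. On the forming bond: the forecast of 1.95 Å for C3-O8 was 0.27 Å too short. On the breaking bond at C3: the forecast of 2.00 Å for C3-N9 was 0.44 Å too short.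

The third distance belongs to the bond that O8 gives up. The calculation gives C1-O8 measuring 1.60 Å. On the two breaking bonds: the bond order of C3-N9 at the transition state, 0.32, is smaller than that of C1-O8, 0.69.

In short: a barrier of 75.7 kcal/mol above the reactant at B3LYP-D3/TZVP; C3-O8 at 2.22 Å and C3-N9 at 2.44 Å and C1-O8 at 1.60 Å at the transition state.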